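`Fc1c(F)c(F)c([C:3]#[N+:4][CH2-:9])c(F)c1F.CN(C)[C:2]#[N:8]`

Bonds to make, for my notes: C3-C2 and C9-N8, both running between the two molecules of `Fc1c(F)c(F)c([C:3]#[N+:4][CH2-:9])c(F)c1F.CN(C)[C:2]#[N:8]>>CN(C)[C:2]1=[N:8][CH2:9][N:4]=[C:3]1c1c(F)c(F)c(F)c(F)c1F`. The step drawn here, read from left to right, is a 1,3-dipolar cycloaddition of a nitrile ylide to a cyano group.

Start with the left-hand molecule, the ylide. Its three-atom chain is C3, N4, C9. C3 carries a pentafluorophenyl ring, a benzene ring with fluorine on all five free positions, and has a triple bond to N4. N4 holds the formal plus charge and has a single bond on to C9. C9 is a methylene end with two hydrogens and the formal minus charge.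

The other molecule is dimethylcyanamide. Its cyano carbon, C2, carries a dimethylamino group and has a triple bond to N8. N8 is a terminal nitrogen with nothing else on it.

Now pair up the ends. C3 takes C2, a new carbon-carbon bond. C9 takes N8, a new carbon-nitrogen bond. Two bonds form, one at each end of the ylide chain, and each lands on a different atom of the cyano group. C2-N8 drops to a double bond. The triple bond at C3 gives way to a double bond to N4, and the two formal charges are gone.

What is new in the product is a five-membered ring of C2, N8, C9, N4 and C3. C3 bears the pentafluorophenyl ring, C2 bears the dimethylamino group, and C9 is a ring methylene between the two nitrogens.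

Harmonic frequencies, geometries and energies all come from B3LYP-D3(BJ)/def2-SVP; ideal gases, 1 atm each, 298.15 K; both barriers are heights above the separated molecules; throughout this class two molecules meet at the saddle point. To the electronic barrier are added the changes in zero-point energy and thermal enthalpy and the entropy term, which is minus the temperature times the change in entropy. This step has an electronic barrier of 5.4 kcal/mol; in free energy it stands at 20.4 kcal/mol: a correction of +15.0 kcal/mol. The entropy term alone comes to +14.1 kcal/mol: at the saddle point two molecules move as one unit, and free motion has turned into vibration. The corrections of 34 counted steps of the class have a median of +13.3 kcal/mol; four fifths lie from +12.7 kcal/mol to +14.2 kcal/mol; the step told here lies over that range. With 13.3 kcal/mol added, the electronic barrier met the barrier in free energy within 0.9 kcal/mol in at least four of five counted steps; the same serves for a further step of the class. Tried on this step: 5.4 kcal/mol and 13.3 kcal/mol add up to 18.7 kcal/mol; the calculation gives 20.4 kcal/mol: 1.7 kcal/mol off, outside the margin.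

How often such an estimate holds was counted on some computed cases of the class; for further cases it may hold less often.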